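Student: Starting from `O=C1C=C[C@@H]1C1OCCO1`, what are the rival E-alkene and Z-alkene paths, and how do they compare?

Tutor: Let us begin with what the two paths share. Write the ring with its labels: `O=[C:5]1[CH:1]=[CH:9][C@@H:3]1C1OCCO1`. Four carbons make up the ring: C5, C1, C9 and C3. C5 carries the carbonyl oxygen, C1 and C9 are joined by the ring's double bond, and C3 carries one hydrogen and a five-membered ring with two oxygens. That five-membered ring stays whole on both paths.

Now read the change off the drawing. C5-C3 breaks, and the four-membered ring opens to a chain. In the drawn product, C5-C1 rises to a double bond, C9-C3 rises to a double bond, and C1-C9 drops to a single bond. C5 then has two double bonds, one to oxygen and one to C1.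

Here are the two reactions as drawn: `O=[C:5]1[CH:1]=[CH:9][C@@H:3]1C1OCCO1>>O=[C:5]=[CH:1]/[CH:9]=[CH:3]/C1OCCO1` and `O=[C:5]1[CH:1]=[CH:9][C@H:3]1C1OCCO1>>O=[C:5]=[CH:1]/[CH:9]=[CH:3]\C1OCCO1`. The two drawings of the reactant are mirror images, but either enantiomer can take either path. The bond that breaks carries the same label in both, and the paths go by their names. The E-alkene path gives `O=[C:5]=[CH:1]/[CH:9]=[CH:3]/C1OCCO1`, with C1 and the five-membered ring on opposite sides of the new C9-C3 double bond. The Z-alkene path gives `O=C=C/C=C\C1OCCO1`, with those two groups on the same side.

Three questions stay open. How long is C5-C3 at each transition state? What barrier does each path have? And how do the two transition states differ in position and in charge?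

Before we look at the structures, one note on terms: charges are IAO charges and bond orders are Wiberg bond orders in the IAO basis, at B3LYP-D3(BJ)/def2-SVP. Take the E-alkene path up to its saddle point, where the optimised structure has C5-C3 at 2.11 Å at the E-alkene transition state. Along the Z-alkene path, the calculation shows C5-C3 at 2.17 Å at the Z-alkene transition state.

Next come the barriers, and they need a convention: energies are given in electronic energy at ωB97M-V/def2-TZVP//B3LYP-D3(BJ)/def2-SVP in the gas phase and a barrier is counted from the reactant at its lowest located minimum, unless something else is named. On that footing, from the E-alkene path to the Z-alkene path the barrier in electronic energy above the reactant at its lowest located minimum at ωB97M-V/def2-TZVP//B3LYP-D3(BJ)/def2-SVP in the gas phase goes up by 3.3 kcal/mol, from 27.5 kcal/mol to 30.8 kcal/mol. The E-alkene path is favoured over the Z-alkene path, of the paths computed.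

What about the two products, measured against the ring? The reaction energy in electronic energy between the reactant and the product, each at its lowest located minimum at ωB97M-V/def2-TZVP//B3LYP-D3(BJ)/def2-SVP in the gas phase on the E-alkene path, -2.8 kcal/mol, is lower than that on the Z-alkene path, -1.2 kcal/mol.

Now to what sets the transition states apart. Where does each one stand along its own path? The E-alkene transition state is central, and the Z-alkene transition state is late.

How do the charges at the two ends of the breaking bond compare? Begin with the carbonyl carbon: the charge on C5 at the E-alkene transition state, 0.39 e, is more negative than that at the Z-alkene transition state, 0.42 e. Then take the carbon that bears the five-membered ring: the charge on C3 at the E-alkene transition state, -0.26 e, and that at the Z-alkene transition state, -0.27 e, are about the same.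

Another pair of barriers stands beside the first, from the level of the geometries: the barrier in electronic energy above the reactant at its lowest located minimum at B3LYP-D3(BJ)/def2-SVP in the gas phase on the Z-alkene path, 27.9 kcal/mol, is higher than that on the E-alkene path, 25.3 kcal/mol.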